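One alkyne and one sulfenic acid can meet in two ways. The alkyne is `Clc1cccc(C[C:4]#[CH:1])c1`, with C1 as its terminal carbon, which bears one hydrogen, and C4 as the internal carbon, which bears the methylene link to the chlorine-carrying ring. The acid is `C[S:2][OH:3]`, in which S2 carries a methyl group and O3, and H3 sits on O3. Five atoms carry the change: C1, C4, S2, O3 and H3. The ring and the methyl group stand outside the bonds that change.

Both paths change the same kinds of bond: one bond from carbon to sulfur forms, one bond from carbon to hydrogen forms, and one bond from oxygen to hydrogen breaks. The fork lies in which alkyne carbon receives which atom. The sulfur at more substituted carbon path is drawn as `Clc1cccc(C[C:4]#[CH:1])c1.C[S:2][OH:3]>>C[S@:2]([C:4](Cc1cccc(Cl)c1)=[CH2:1])=[O:3]`: C4-S2 forms, C1-H3 forms and O3-H3 breaks. Its product, `[CH2:1]=[C:4](Cc1cccc(Cl)c1)[S@@:2](C)=[O:3]`, has a methylene end at C1, while C4 carries S2 and the benzylic carbon. The sulfur at less substituted carbon path is drawn as `Clc1cccc(C[C:4]#[CH:1])c1.C[S:2][OH:3]>>C[S@@:2](/[CH:1]=[CH:4]/Cc1cccc(Cl)c1)=[O:3]`: C1-S2 forms, C4-H3 forms and O3-H3 breaks. Its product, `C[S@:2](=[O:3])/[CH:1]=[CH:4]/Cc1cccc(Cl)c1`, has S2 on C1, with S2 and the benzylic carbon drawn trans across the double bond. In each path, C1 and C4 trade a drawn triple bond for a drawn double bond, S2-O3 goes from a drawn single bond to a drawn double bond, and S2 ends bound to two carbons and to O3.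

Several things are open. How far has each forming bond come at each transition state? Where does H3 stand between its old partner and its new one? How high is each barrier, and which path does the calculation favour? Do the two products differ in reaction energy?

To follow the progress of each bond, note that bond orders are Wiberg bond orders in the IAO basis, at B3LYP-D3(BJ)/def2-SVP. Start with the path that joins S2 to C4 and delivers H3 to C1. Its optimised saddle point has C1-H3 at 1.46 Å and C4-S2 at 2.37 Å and O3-H3 at 1.16 Å at the transition state of the sulfur at more substituted carbon path. On this path, C1-H3 has made 37% of its change in bond order, and C4-S2 has made 46% of its change in bond order. For the moving hydrogen H3, at the transition state of the sulfur at more substituted carbon path, O3-H3 and C1-H3 are about equally far along.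

The rival path joins S2 to C1 and delivers H3 to C4, the same operations with the two alkyne carbons exchanged. Its saddle point has C4-H3 at 1.45 Å and C1-S2 at 2.35 Å and O3-H3 at 1.16 Å at the transition state of the sulfur at less substituted carbon path. Here, C4-H3 has made 37% of its change in bond order, and C1-S2 has made 46% of its change in bond order. For H3 on this path, at the transition state of the sulfur at less substituted carbon path, O3-H3 and C4-H3 are about equally far along.

On the position of the saddle points along the path, the transition state is central in both paths. At the oxygen end of the transfer, the two paths are about the same in the O3-H3 distance and the share of its change in bond order that O3-H3 has made, all at the transition state. What differs between the two structures is the carbon that meets sulfur: C4 bears the benzylic carbon, and C1 bears a hydrogen.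

The next question is the height of each barrier. For the energies that now come, the setting, unless another is named: electronic energy, ωB97M-V/def2-TZVP//B3LYP-D3(BJ)/def2-SVP, the gas phase, with a barrier measured from the separated molecules. Both barriers count from the same pair of molecules, `C#CCc1cccc(Cl)c1` and `CSO`. Setting the two transition states side by side, going from the sulfur at more substituted carbon path to the sulfur at less substituted carbon path raises the barrier in electronic energy above the separated molecules at ωB97M-V/def2-TZVP//B3LYP-D3(BJ)/def2-SVP in the gas phase by 5.6 kcal/mol, from 9.9 kcal/mol to 15.5 kcal/mol. On these numbers, the sulfur at more substituted carbon path is favoured over the sulfur at less substituted carbon path, of the paths computed.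

The products remain to be compared, one with sulfur on C4 and one with sulfur on C1. The reaction energy in electronic energy between the separate, relaxed molecules of the two sides at ωB97M-V/def2-TZVP//B3LYP-D3(BJ)/def2-SVP in the gas phase on the sulfur at more substituted carbon path, -32.7 kcal/mol, and that on the sulfur at less substituted carbon path, -32.5 kcal/mol, are about the same. A second pair of barriers comes from the geometry calculations themselves: the barrier in electronic energy above the separated molecules at B3LYP-D3(BJ)/def2-SVP in the gas phase on the sulfur at more substituted carbon path, 3.5 kcal/mol, is lower than that on the sulfur at less substituted carbon path, 8.7 kcal/mol.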